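Question: how high is the barrier of the step `CCOC(=O)c1ccc(/[C:8]([N:1]=[N+:4]=[N-:5])=[N:7]\C)cc1>>CCOC(=O)c1ccc(-[c:8]2[n:1][n:4][n:5][n:7]2C)cc1`, and which number deserves that name?

C8 carries the aryl ring with its ester group, N1 of the azide chain, and a double bond to N7. N7 carries a methyl group, and N5 is the far end of the azide chain. On the product side the methyl group still sits on N7, and the aryl ring still sits on C8. The product holds a five-membered ring of one carbon and four nitrogens. N7-N5 is the new bond that closes it.

As drawn, from left to right, this step is an azide-tetrazole ring closure.

From the structures one would expect the lone pair on N7 to attack N5. The forecaster assumed that the lowest reactant minimum would be an extended form with the azide chain anti to that lone pair. The forecaster reasoned that reaching a form where N7 and N5 can approach would add to the barrier. The forecaster argued that the ester group would pull density from C8 and N7, and it expected a slightly harder attack. The forecaster expected the same group to favour the open azide and to make the reaction less exothermic. The forecaster judged that forming the tetrazole would be a strong driving force. The forecaster concluded that the step would face a barrier from the lowest minimum and run clearly downhill.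

Energies are given in electronic energy at ωB97M-V/def2-TZVP//B3LYP-D3(BJ)/def2-SVP in the gas phase, unless something else is named, and a barrier is counted from the reactant at its lowest located minimum.

The calculation finds for this closure a barrier in electronic energy above the reactant at its lowest located minimum at ωB97M-V/def2-TZVP//B3LYP-D3(BJ)/def2-SVP in the gas phase that comes to 13.9 kcal/mol. The blind forecast of 22.0 kcal/mol for the barrier in electronic energy above the reactant at its lowest located minimum at ωB97M-V/def2-TZVP//B3LYP-D3(BJ)/def2-SVP in the gas phase came out 8.1 kcal/mol too high.

The first correction brings a barrier in electronic energy with zero-point energy above the reactant at its lowest located minimum at ωB97M-V/def2-TZVP//B3LYP-D3(BJ)/def2-SVP in the gas phase that comes to 13.5 kcal/mol. Next in line stands a barrier in enthalpy above the reactant at its lowest located minimum at ωB97M-V/def2-TZVP//B3LYP-D3(BJ)/def2-SVP in the gas phase that comes to 13.0 kcal/mol. The closure then carries a barrier in free energy (harmonic, 1 atm) above the reactant at its lowest located minimum at ωB97M-V/def2-TZVP//B3LYP-D3(BJ)/def2-SVP in the gas phase that comes to 14.2 kcal/mol. A separate treatment of the soft vibrations gives a barrier in free energy (low modes after Grimme, 1 atm) above the reactant at its lowest located minimum at ωB97M-V/def2-TZVP//B3LYP-D3(BJ)/def2-SVP in the gas phase that comes to 14.0 kcal/mol.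

The standard state names the reference concentration or pressure at which a free energy is quoted, a molar concentration for dissolved species and a pressure for a gas. The molar reference carries a barrier in free energy (harmonic, 1 M) above the reactant at its lowest located minimum at ωB97M-V/def2-TZVP//B3LYP-D3(BJ)/def2-SVP in the gas phase that comes to 14.2 kcal/mol. Its counterpart is a barrier in free energy (low modes after Grimme, 1 M) above the reactant at its lowest located minimum at ωB97M-V/def2-TZVP//B3LYP-D3(BJ)/def2-SVP in the gas phase that comes to 14.0 kcal/mol.

What remains is where the step leads. The path ends with a reaction energy in electronic energy between the minima at the two ends of the path at ωB97M-V/def2-TZVP//B3LYP-D3(BJ)/def2-SVP in the gas phase that comes to -23.4 kcal/mol. The geometry method has a reaction energy in electronic energy between the minima at the two ends of the path at B3LYP-D3(BJ)/def2-SVP in the gas phase that comes to -18.1 kcal/mol. The two sides show a reaction energy in electronic energy between the separate, relaxed molecules of the two sides at ωB97M-V/def2-TZVP//B3LYP-D3(BJ)/def2-SVP in the gas phase that comes to -23.4 kcal/mol. The blind forecast of -13.0 kcal/mol for the reaction energy in electronic energy between the separate, relaxed molecules of the two sides at ωB97M-V/def2-TZVP//B3LYP-D3(BJ)/def2-SVP in the gas phase came out 10.4 kcal/mol too high.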